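In `C[Si](C)(C)O[C:6]([CH:2]=[CH2:3])=[CH2:9].FC(F)[CH:8]=[O:4]>>C[Si](C)(C)O[C:6]1=[CH:2][CH2:3][C@H:8](C(F)F)[O:4][CH2:9]1`, a trimethylsilyloxy group sits on C6. C6 is joined to the methylene end C9 and to C2, and C2 is joined to the other methylene end, C3. In the other molecule, a difluoromethyl group sits on the aldehyde carbon C8, which is double-bonded to O4. So the silyloxy group stands next to the reacting carbon C9, and the difluoromethyl group stands directly on the reacting carbon C8. The step drawn here, read from left to right, is a hetero-Diels-Alder reaction of a diene with a heterodienophile. Two bonds form, C3-C8 and C9-O4. C3-C2, C6-C9 and C8-O4 each drop to a single bond, and C2-C6 rises to a double bond. The product holds a six-membered ring of C6, C2, C3, C8, O4 and C9, with the silyloxy group still on C6.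

The saddle point and the minima on both sides were optimised at B3LYP-D3(BJ)/def2-SVP. At the saddle point the reacting atoms form a ring of six atoms, and the arrangement is exo. Every other level here is a single point on those geometries. How high is the barrier at the geometry's own level? What does each of the other levels give for this saddle point, and how far does each number lie from the first? What does the reaction energy come to, level by level?

The setting, unless another is named: electronic energy, B3LYP-D3(BJ)/def2-SVP, the gas phase, with a barrier measured from the separated molecules. The geometry's own level gives a barrier that comes to 12.8 kcal/mol in electronic energy above the separated molecules at B3LYP-D3(BJ)/def2-SVP in the gas phase. The first single point yields a barrier that comes to 11.3 kcal/mol in electronic energy above the separated molecules at PBE0-D3(BJ)/def2-SVP//B3LYP-D3(BJ)/def2-SVP in the gas phase. The same functional with another basis set gives a barrier that comes to 15.9 kcal/mol in electronic energy above the separated molecules at PBE0-D3(BJ)/def2-TZVP//B3LYP-D3(BJ)/def2-SVP in the gas phase. Three further levels remain, and the next of them yields a barrier that comes to 20.2 kcal/mol in electronic energy above the separated molecules at M06-2X/def2-TZVP//B3LYP-D3(BJ)/def2-SVP in the gas phase. The closing two share a functional and differ in basis set: one gives a barrier that comes to 20.3 kcal/mol in electronic energy above the separated molecules at ωB97X-D/6-311+G(d,p)//B3LYP-D3(BJ)/def2-SVP in the gas phase. The other gives a barrier that comes to 22.1 kcal/mol in electronic energy above the separated molecules at ωB97X-D/def2-TZVP//B3LYP-D3(BJ)/def2-SVP in the gas phase.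

Now the reaction energies, in the same order of levels. Between the two sides, the calculation finds a -34.0 kcal/mol reaction energy in electronic energy between the separate, relaxed molecules of the two sides at B3LYP-D3(BJ)/def2-SVP in the gas phase. The first pair of single points has a -42.4 kcal/mol reaction energy in electronic energy between the separate, relaxed molecules of the two sides at PBE0-D3(BJ)/def2-SVP//B3LYP-D3(BJ)/def2-SVP in the gas phase and a -34.9 kcal/mol reaction energy in electronic energy between the separate, relaxed molecules of the two sides at PBE0-D3(BJ)/def2-TZVP//B3LYP-D3(BJ)/def2-SVP in the gas phase. The next level has a -33.3 kcal/mol reaction energy in electronic energy between the separate, relaxed molecules of the two sides at M06-2X/def2-TZVP//B3LYP-D3(BJ)/def2-SVP in the gas phase. The closing pair has a -31.8 kcal/mol reaction energy in electronic energy between the separate, relaxed molecules of the two sides at ωB97X-D/6-311+G(d,p)//B3LYP-D3(BJ)/def2-SVP in the gas phase and a -30.8 kcal/mol reaction energy in electronic energy between the separate, relaxed molecules of the two sides at ωB97X-D/def2-TZVP//B3LYP-D3(BJ)/def2-SVP in the gas phase.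

There remain the shifts against the geometry's own level, again in that order. To begin with, going from B3LYP-D3(BJ)/def2-SVP to PBE0-D3(BJ)/def2-SVP//B3LYP-D3(BJ)/def2-SVP, in electronic energy in the gas phase, lowers the barrier, counted from the separated molecules, by 1.5 kcal/mol. For the second single point, going from B3LYP-D3(BJ)/def2-SVP to PBE0-D3(BJ)/def2-TZVP//B3LYP-D3(BJ)/def2-SVP, in electronic energy in the gas phase, raises the barrier, counted from the separated molecules, by 3.1 kcal/mol. For the third, going from B3LYP-D3(BJ)/def2-SVP to M06-2X/def2-TZVP//B3LYP-D3(BJ)/def2-SVP, in electronic energy in the gas phase, raises the barrier, counted from the separated molecules, by 7.4 kcal/mol. For the closing pair, going from B3LYP-D3(BJ)/def2-SVP to ωB97X-D/6-311+G(d,p)//B3LYP-D3(BJ)/def2-SVP, in electronic energy in the gas phase, raises the barrier, counted from the separated molecules, by 7.5 kcal/mol, and going from B3LYP-D3(BJ)/def2-SVP to ωB97X-D/def2-TZVP//B3LYP-D3(BJ)/def2-SVP, in electronic energy in the gas phase, raises the barrier, counted from the separated molecules, by 9.3 kcal/mol.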